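Look at the sulfonyl group and its neighbours in this reaction: `COc1ccc([C:8]2=[CH:4][CH2:5][S:6](=O)(=O)[CH2:1]2)cc1>>COc1ccc([C:8]([CH:4]=[CH2:5])=[CH2:1])cc1.O=[S:6]=O`. The step drawn here, read from left to right, is a cheletropic loss of sulfur dioxide from a 3-sulfolene to a diene.

What stands on the left? You have one molecule, a five-membered ring made of four carbons and one sulfur. S6 carries two oxygens, each drawn with a double bond, and its two ring neighbours are C1 and C5. Both of these are methylene carbons. What lies next to them? C5 is joined to C4, which carries one hydrogen, and C1 is joined to C8, which carries no hydrogen. C4 and C8 share the double bond of the ring. C8 also bears an aryl group, a benzene ring with a methoxy group para to the point of attachment.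

And on the right? You now have two molecules. One is an open-chain diene, with its four carbons in the row C1, C8, C4, C5 and the aryl group on C8. The other is sulfur dioxide: S6 with its two oxygens and no carbon neighbour.

Which bonds are gone? C5-S6 and C1-S6 break. Which are new? No two atoms are joined on the right that stood apart on the left, and the carbons differ in their bond orders as drawn. C5-C4 rises to a double bond. C8-C1 rises to a double bond. C4-C8 drops to a single bond. C1 and C5 are the two methylene ends of the diene.

Each reaction energy is taken between the separate, relaxed molecules of the two sides; electronic energies in the gas phase are used throughout; one set of geometries, optimised at B3LYP-D3(BJ)/def2-SVP, serves both levels. This step's reaction energy is 10.3 kcal/mol at B3LYP-D3(BJ)/def2-SVP and 15.5 kcal/mol at B3LYP-D3(BJ)/def2-TZVP; the shift is +5.2 kcal/mol. Over 493 counted steps of this class, the median shift is +4.1 kcal/mol, with eight of ten between +2.3 kcal/mol and +5.6 kcal/mol; this step is among those counted and lies inside that span. For a further step in this class, add 4.1 kcal/mol to its reaction energy at B3LYP-D3(BJ)/def2-SVP to estimate the one at B3LYP-D3(BJ)/def2-TZVP, allowing 1.8 kcal/mol, as far as that span reaches from the median; the margin tells how well the one level can stand in for the other in this class, not how accurate either is. On this step: 10.3 kcal/mol plus 4.1 kcal/mol gives 14.4 kcal/mol, against 15.5 kcal/mol at B3LYP-D3(BJ)/def2-TZVP; 1.1 kcal/mol apart, inside the margin.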